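On the pyridine ring of this substrate, an azide group and a trifluoromethyl group stand on neighbouring carbons, and the carbon with the azide also borders the ring nitrogen: `FC(F)(F)c1ccc[n:7][c:8]1[N:6]=[N+:5]=[N-:2]>>FC(F)(F)c1ccc[n:7]2[n:2][n:5][n:6][c:8]12`. The step drawn here, read from left to right, is an azide-tetrazole ring closure.

Start with the reactant, a single molecule with two substituents on its six-membered ring. C8 is the ring carbon between the ring nitrogen N7 and the carbon that bears the trifluoromethyl group, and C8 carries the azide. That azide is a chain of three nitrogens: N6 on C8, then N5 in the middle with a formal plus charge, then N2 at the free end with a formal minus charge. As drawn, N6 and N5 are joined by a double bond, and so are N5 and N2. N7 bears no substituent, and its two neighbours are C8 and a ring carbon with one hydrogen. The other two ring carbons on that side also carry one hydrogen each. The trifluoromethyl group has no bond among those that change, and nothing is lost or added in this step.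

Count along the path N7, C8, N6, N5, N2 and there are five atoms, so a bond from N2 back to N7 closes a five-membered ring. C8-N6, a single bond in the reactant, rises to a double bond in the same step, and N6-N5 drops to a single bond. The product has a new tetrazole ring, made of four nitrogens and C8, fused to the six-membered ring along the edge shared by N7 and C8. N7 now bears N2 as a third neighbour, and the formal charges of the azide are gone.

Counted from the reactant at its lowest located minimum: electronic energies, gas phase, geometries from B3LYP-D3(BJ)/def2-SVP throughout. 21.5 kcal/mol at B3LYP/def2-SVP, 21.0 kcal/mol at B3LYP-D3(BJ)/def2-SVP: this step's barrier moves by -0.5 kcal/mol between the two. The class's own record, 355 steps computed alike: a median move of -0.6 kcal/mol, eight of ten from -1.0 kcal/mol to -0.5 kcal/mol: this step lies at the upper edge of that span. For a next step of this class computed alike: add the class's median to the barrier at B3LYP/def2-SVP and allow for 0.4 kcal/mol: so near the sum came to the barrier at B3LYP-D3(BJ)/def2-SVP in eight of ten or more of these steps. Tried on this step: 20.9 kcal/mol expected, 21.0 kcal/mol found at B3LYP-D3(BJ)/def2-SVP: off by 0.1 kcal/mol, inside the allowance.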